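Which bonds have to be made and broken between the labelled atoms in the step `N#C[c:7]1[cH:2][cH:3]o[cH:9]1.C=C[CH:5]=[O:8]>>C=C[C@H:5]1[C@@H:3]2O[C@@H:9]([C:7](C#N)=[CH:2]2)[O:8]1`, and what barrier does this step have? The step drawn here, read from left to right, is a hetero-Diels-Alder reaction of a diene with a heterodienophile.

C3-C5 forms and C9-O8 forms: these two bonds have to be made, and none has to break. Four further bonds change order. C3-C2 drops to a single bond, C7-C9 drops to a single bond, C5-O8 drops to a single bond, and C2-C7 rises to a double bond.

The diene `N#C[c:7]1[cH:2][cH:3]o[cH:9]1` is a furan. Its ring runs C3, C2, C7, C9 and closes through an unlabelled oxygen bonded to C3 and C9. Written with localised double bonds, the ring has these at C3-C2 and C7-C9, joined by the single bond C2-C7. C3 and C9 are the ends of the diene, and each bears one hydrogen. C2 also bears one hydrogen, and C7 bears the cyano group. The partner `C=C[CH:5]=[O:8]` is acrolein: C5 is its aldehyde carbon, bearing one hydrogen and a vinyl group, and O8 is its aldehyde oxygen. The carbon-oxygen double bond C5-O8 is the heterodienophile. At the saddle point the reacting atoms form a ring of six atoms, and the shape is endo.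

In the product `C=C[C@@H:5]1[O:8][C@H:9]2O[C@@H:3]1[CH:2]=[C:7]2C#N`, C3 now bears C5 and C9 now bears O8, while the unlabelled oxygen bridges C3 and C9. The cyano group stands on the new double bond at C7, and the vinyl group stays on C5.

Both barriers are electronic energies in the gas phase, counted from the separated molecules, on geometries from B3LYP-D3(BJ)/def2-SVP. 26.5 kcal/mol at B3LYP-D3(BJ)/def2-SVP, 29.7 kcal/mol at B3LYP-D3(BJ)/def2-TZVP: this step's barrier moves by +3.2 kcal/mol between the two. Its class, 638 steps computed alike, has a median of +3.9 kcal/mol for that change, with eight of ten from +3.0 kcal/mol to +4.9 kcal/mol: this step lies inside that span. For a next step of this class computed alike: add the class's median to the barrier at B3LYP-D3(BJ)/def2-SVP and allow for 1.0 kcal/mol: so near the sum came to the barrier at B3LYP-D3(BJ)/def2-TZVP in eight of ten or more of these steps. Held against this step: the sum, 30.4 kcal/mol, lies 0.7 kcal/mol from the barrier at B3LYP-D3(BJ)/def2-TZVP, 29.7 kcal/mol: inside the allowance.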